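`[H]/N=c1\onc[cH:4][cH:7]1`

Three atoms make up the ring in which everything happens at the saddle point: C4, its neighbour C7, and the hydrogen H4 that passes between them. The starting material is `[H]/N=c1\onc[cH:4][cH:7]1`, a six-membered ring that holds an oxygen and a nitrogen side by side and carries an imine group outside the ring, on the carbon next to the oxygen. C7 is bonded to that imine-bearing carbon and to C4, and each of the two carbons carries one hydrogen.

In the step, C4-H4 breaks and C7-H4 forms. The hydrogen moves over by one position. The product, `[H]/N=C1\O[N-]C=[C+:4][CH2:7]1`, is drawn with two hydrogens on C7, a positive formal charge on C4, which is left with no hydrogen, and a negative formal charge on the ring nitrogen. The skeleton stays as it was: the same six ring atoms, the same imine group outside.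

A hydrogen hopping to the next carbon and leaving separated charges is something I want priced before I think about it any further. How high is the climb to the saddle point? And how much does that figure move when the same structures are handed to another level? A word on conventions comes before any energy: the level is B3LYP-D3(BJ)/def2-SVP in the gas phase and the energies are given in electronic energy, unless something else is named; a barrier is counted from the minimum at the reactant end of the path.

For the hydrogen shift from C4 to C7 the calculation gives an 85.4 kcal/mol barrier in electronic energy above the minimum at the reactant end of the path at B3LYP-D3(BJ)/def2-SVP in the gas phase. Single points on the same set of structures come next. The calculation then gives an 83.1 kcal/mol barrier in electronic energy above the minimum at the reactant end of the path at M06-2X/def2-TZVP//B3LYP-D3(BJ)/def2-SVP in the gas phase. The third level yields an 81.0 kcal/mol barrier in electronic energy above the minimum at the reactant end of the path at ωB97M-V/def2-TZVP//B3LYP-D3(BJ)/def2-SVP in the gas phase.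

What does the charge-separated product cost against the starting ring? At the level of the geometries the calculation gives a reaction energy in electronic energy between the minima at the two ends of the path at B3LYP-D3(BJ)/def2-SVP in the gas phase that comes to 78.3 kcal/mol. The next level gives a reaction energy in electronic energy between the minima at the two ends of the path at M06-2X/def2-TZVP//B3LYP-D3(BJ)/def2-SVP in the gas phase that comes to 79.5 kcal/mol. The third gives a reaction energy in electronic energy between the minima at the two ends of the path at ωB97M-V/def2-TZVP//B3LYP-D3(BJ)/def2-SVP in the gas phase that comes to 77.1 kcal/mol.

Now the shifts of the barrier against the level of the geometries, in the same order. According to the calculation, in electronic energy in the gas phase, the change from B3LYP-D3(BJ)/def2-SVP to M06-2X/def2-TZVP//B3LYP-D3(BJ)/def2-SVP lowers the barrier, counted from the minimum at the reactant end of the path, by 2.4 kcal/mol. For the remaining level, in electronic energy in the gas phase, the change from B3LYP-D3(BJ)/def2-SVP to ωB97M-V/def2-TZVP//B3LYP-D3(BJ)/def2-SVP lowers the barrier, counted from the minimum at the reactant end of the path, by 4.4 kcal/mol.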